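Which groups sit on or next to the reacting atoms of `[H]/N=[C:8](\[N:7]=[C:9](\C)N)[C:3](C)=O>>C[C:3](=O)[C@@:9](C)(N)[N:7]=[C:8]=N`? Start at C8. It has three neighbours: the carbonyl carbon C3, an imine nitrogen with its one hydrogen, and N7. C3 belongs to an acetyl group, so it bears a methyl group and a doubly bonded oxygen. N7 stands between C8 and C9, joined by a single bond to C8 and by a double bond to C9. C9 bears a methyl group and an amino group. The reactant is an open chain, then, with the acetyl group on C8 and the chain running on through N7 to C9. A class means here the same pattern of bonds that form, break or change their order, between the same elements; its members are steps of two public data sets, computed anew.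

What has to change between the two sides? You can read four bonds off the labels. The C3-C9 bond forms. The C8-C3 bond breaks. The acetyl group therefore passes from C8 to C9, across N7, and it keeps its methyl group and its oxygen. The C8-N7 bond rises to a double bond. The C9-N7 bond drops to a single bond. And the hydrogens? Each nitrogen keeps the ones it has, so the imine nitrogen still bears one and the amino group still bears two. Which atoms make up the ring at the saddle point? In the calculation, C3, C8, N7 and C9 form a ring of four atoms there.

What is new in the product? It is a carbodiimide, with C8 standing between two double bonds to nitrogen. C9 is now a stereocentre: it bears the acetyl group, the methyl group, the amino group and N7, and the product is drawn as one configuration.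

Geometries from B3LYP-D3(BJ)/def2-SVP; on them electronic energies in the gas phase, barriers from the minimum at the reactant end of the path. From B3LYP/def2-SVP to B3LYP-D3(BJ)/def2-SVP this step's barrier goes from 90.7 kcal/mol to 89.6 kcal/mol: by -1.1 kcal/mol. That move has a median of -0.6 kcal/mol in its class (135 steps computed alike) and runs from -1.4 kcal/mol to +0.3 kcal/mol in eight of ten: this step lies inside that span. The barrier at B3LYP/def2-SVP with the class's median added came within 0.9 kcal/mol of the barrier at B3LYP-D3(BJ)/def2-SVP in eight of ten or more of these steps: allow for as much on a next step of the class. This step's own sum, 90.1 kcal/mol, misses its barrier at B3LYP-D3(BJ)/def2-SVP by 0.5 kcal/mol: within the allowance; without the median added the miss is 1.1 kcal/mol; this step is one of the 135 steps counted.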